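`CCC/[N:5]=[C:3](\C)[CH:1]=[C:2](C)[CH3:7]`

One group is swapped and nothing else: the substituent on N5 is propyl in `CCC/N=C(\C)C=C(C)C` and 4-bromophenyl in `CC(C)=C/C(C)=N/c1ccc(Br)cc1`. Where does that group sit relative to the reacting atoms? Follow the propyl member as drawn: `CCC/[N:5]=[C:3](\C)[CH:1]=[C:2](C)[CH3:7]>>CCC[NH:5]/[C:3](C)=[CH:1]\[C:2](C)=[CH2:7]`. You can read the step straight off the labels. H7 starts on C7, a methyl carbon attached to C2, and ends on N5. H7-C7 breaks and H7-N5 forms. Along the chain, C7-C2 rises to a double bond, C1-C3 rises to a double bond, C2-C1 drops to a single bond and C3-N5 drops to a single bond. The 4-bromophenyl member makes the same changes on the same named atoms. The swapped group therefore sits directly on N5, an atom that gains a bond in this step.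

What do you want to ask now? How high is the barrier in each member? How far has each of the two bonds to H7 come at each transition state? What charge sits on N5, and where does each step end?

Start with the barrier. Unless something else is named, barriers are counted from the reactant at its lowest located minimum and given in electronic energy, in the gas phase, at ωB97M-V/def2-TZVP//B3LYP-D3(BJ)/def2-SVP. Now the swap itself: from the propyl member to the 4-bromophenyl member the barrier in electronic energy above the reactant at its lowest located minimum at ωB97M-V/def2-TZVP//B3LYP-D3(BJ)/def2-SVP in the gas phase goes up by 1.5 kcal/mol, from 27.6 kcal/mol to 29.1 kcal/mol.

Next, look at the two transition states, and keep in mind that charges are IAO charges and bond orders are Wiberg bond orders in the IAO basis, at B3LYP-D3(BJ)/def2-SVP. Which bond do you ask about to begin with? Take H7-N5, on the atom carrying the group, and set H7-C7 beside it. How do they stand with propyl on nitrogen? At the transition state of the propyl member, H7-C7 and H7-N5 are about equally far along. And with 4-bromophenyl there? At the transition state of the 4-bromophenyl member, H7-C7 and H7-N5 are about equally far along. Where do these saddle points lie on the path? The transition state is central in both members. Now set the two members side by side: the two members are about the same in the mean share of their change in bond order that the two forming and breaking bonds have made, the charge on H7, the charge on C7 and the synchronicity, all at the transition state.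

What about N5 itself, the atom that bears the swapped group? The charge on N5 at the transition state of the 4-bromophenyl member, -0.26 e, is more positive than that at the transition state of the propyl member, -0.29 e.

Where does each step end? The reaction energy in electronic energy between the reactant and the product, each at its lowest located minimum at ωB97M-V/def2-TZVP//B3LYP-D3(BJ)/def2-SVP in the gas phase for the propyl member, 2.7 kcal/mol, is lower than that for the 4-bromophenyl member, 5.2 kcal/mol.

One final comparison for you to weigh: go back to the barriers, this time from the method that produced the geometries. The barrier in electronic energy above the reactant at its lowest located minimum at B3LYP-D3(BJ)/def2-SVP in the gas phase for the 4-bromophenyl member, 24.9 kcal/mol, is higher than that for the propyl member, 23.6 kcal/mol.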